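A chemist looks first at what hangs on the reacting atoms: `Clc1cccc([N:8]=[N+:9]=[N-:2])c1.C[C:1]#[C:5]C(F)F>>C[c:1]1[n:2][n:9][n:8](-c2cccc(Cl)c2)[c:5]1C(F)F`. On the alkyne, C1 carries a methyl group and C5 carries a difluoromethyl group. On the azide, N8 carries the benzene ring with its chlorine meta to that nitrogen, N9 is the middle nitrogen and N2 is the free end. The step drawn here, read from left to right, is a 1,3-dipolar cycloaddition of an azide to an alkyne. As drawn, N2-C1 is a new bond and N8-C5 is a new bond. The product holds a five-membered ring of three nitrogens and two carbons. In that product the aryl ring on N8 and the difluoromethyl group on C5 stand on neighbouring ring atoms.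

The forecaster reasoned that the methyl group would be a weak donor and the difluoromethyl group a moderate acceptor. It reasoned that the chlorinated aryl ring would withdraw mildly. The forecaster concluded that neither partner would be strongly pushed toward the other, so the orbital gap should stay fairly large. From that one would expect a barrier of the ordinary kind for an uncatalysed addition to an alkyne with two substituents. The forecaster reasoned that turning the triple bond and the azide's pi system into a ring with two new bonds should release a great deal of energy. It expected the stabilisation of the finished ring to push the step further down.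

One climb can be quoted in several ways, and the first job is to say which one is meant. Unless something else is named, an energy here is an electronic energy at ωB97M-V/def2-TZVP on geometries from B3LYP-D3(BJ)/def2-SVP in the gas phase and a barrier is counted from the complex of the two partners. The calculation finds a barrier of 24.7 kcal/mol at ωB97M-V/def2-TZVP//B3LYP-D3(BJ)/def2-SVP in the gas phase, in electronic energy, above the complex of the two partners. The blind forecast of 24.0 kcal/mol for the barrier in electronic energy above the complex of the two partners at ωB97M-V/def2-TZVP//B3LYP-D3(BJ)/def2-SVP in the gas phase came out 0.7 kcal/mol too low, which counts as a hit.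

Now the same saddle point in other kinds of energy. Counting zero-point energy, the climb comes out as a barrier of 24.8 kcal/mol at ωB97M-V/def2-TZVP//B3LYP-D3(BJ)/def2-SVP in the gas phase, in electronic energy with zero-point energy, above the complex of the two partners. Enthalpy shows a barrier of 23.8 kcal/mol at ωB97M-V/def2-TZVP//B3LYP-D3(BJ)/def2-SVP in the gas phase, in enthalpy, above the complex of the two partners. Free energy brings a barrier of 27.2 kcal/mol at ωB97M-V/def2-TZVP//B3LYP-D3(BJ)/def2-SVP in the gas phase, in free energy (harmonic, 1 atm), above the complex of the two partners. Treating the low modes after Grimme leaves a barrier of 26.1 kcal/mol at ωB97M-V/def2-TZVP//B3LYP-D3(BJ)/def2-SVP in the gas phase, in free energy (low modes after Grimme, 1 atm), above the complex of the two partners. A standard state fixes the pressure or concentration at which each dissolved species is taken to sit when its free energy is quoted. On the molar standard state, the harmonic treatment has a barrier of 27.2 kcal/mol at ωB97M-V/def2-TZVP//B3LYP-D3(BJ)/def2-SVP in the gas phase, in free energy (harmonic, 1 M), above the complex of the two partners. The Grimme treatment on that footing has a barrier of 26.1 kcal/mol at ωB97M-V/def2-TZVP//B3LYP-D3(BJ)/def2-SVP in the gas phase, in free energy (low modes after Grimme, 1 M), above the complex of the two partners.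

Next comes the method, on unchanged geometries. The barrier in electronic energy above the complex of the two partners in the gas phase, always with the saddle point and the minima on both sides as optimised at B3LYP-D3(BJ)/def2-SVP, comes to 20.4 kcal/mol at B3LYP-D3(BJ)/def2-SVP, 18.5 kcal/mol at B3LYP/6-31G(d), 18.7 kcal/mol at B3LYP-D3(BJ)/6-31G(d), 26.8 kcal/mol at ωB97X-D/def2-TZVP and 24.7 kcal/mol at ωB97M-V/def2-TZVP. Taking the methods one at a time, set against B3LYP-D3(BJ)/def2-SVP, B3LYP/6-31G(d)//B3LYP-D3(BJ)/def2-SVP lowers the barrier, counted from the complex of the two partners, by 1.9 kcal/mol; both barriers are in electronic energy in the gas phase. Next, set against B3LYP-D3(BJ)/def2-SVP, B3LYP-D3(BJ)/6-31G(d)//B3LYP-D3(BJ)/def2-SVP lowers the barrier, counted from the complex of the two partners, by 1.7 kcal/mol; both barriers are in electronic energy in the gas phase. Finally, set against B3LYP-D3(BJ)/def2-SVP, ωB97X-D/def2-TZVP//B3LYP-D3(BJ)/def2-SVP raises the barrier, counted from the complex of the two partners, by 6.4 kcal/mol; both barriers are in electronic energy in the gas phase.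

What remains is where the step leads. The path has a reaction energy of -62.7 kcal/mol at B3LYP-D3(BJ)/def2-SVP in the gas phase, in electronic energy, between the minima at the two ends of the path. The step shows a reaction energy of -64.9 kcal/mol at ωB97M-V/def2-TZVP//B3LYP-D3(BJ)/def2-SVP in the gas phase, in electronic energy, between the minima at the two ends of the path. The blind forecast of -58.0 kcal/mol for the reaction energy in electronic energy between the minima at the two ends of the path at ωB97M-V/def2-TZVP//B3LYP-D3(BJ)/def2-SVP in the gas phase came out 6.9 kcal/mol too high.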